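What has to be made and broken in `CC(N)(C[CH2:2][CH2:1][NH2:8])[C:7](O)=[O:9]>>CC1(N)C[CH2:2][C:7]1(O)[OH:9].[NH:8]=[CH2:1]`, and what becomes of its barrier when the calculation changes?

Two bonds form, C2-C7 and O9-H8, and two break, C1-C2 and N8-H8. The steps of one class all share one pattern of changing bonds between the same elements; in this step a carbon-carbon bond forms, a hydrogen-oxygen bond forms, a carbon-carbon bond breaks, a hydrogen-nitrogen bond breaks, a carbon-nitrogen single bond becomes a double bond and a carbon-oxygen double bond becomes a single bond; the members are steps that start from one molecule, taken from a public data set and computed anew. For the class it counts which bonds change and which of them share an atom, nothing else in the molecule; no member has more than 10 non-hydrogen atoms.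

Start with the reactant, `CC(N)(C[CH2:2][CH2:1][NH2:8])[C:7](=[O:9])O`. It is an amino acid whose alpha carbon is quaternary: that carbon carries a methyl group, an amino group, the carboxylic acid group around C7, and a three-carbon chain ending in a primary amine. The chain runs from a methylene on the alpha carbon to C2, then to C1, then to N8. C2 and C1 are methylene carbons as well, and H8 is one of the two hydrogens on N8. C7 bears a hydroxyl oxygen and the carbonyl oxygen O9.

In the step, C1-C2 breaks and C2 takes a new bond to C7. H8 passes from N8 to O9, C7-O9 drops to a single bond, and C1-N8 rises to a double bond. At the saddle point the reacting atoms C1, C2, C7, O9, H8 and N8 form a ring of six atoms.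

Two molecules come out. New in `CC1(N)C[CH2:2][C:7]1(O)[OH:9]` is a four-membered carbon ring, made of the alpha carbon, its methylene neighbour, C2 and C7, and C7 now bears two hydroxyl groups. The other product, `[CH2:1]=[NH:8]`, is the imine of C1 and N8, with one hydrogen on N8.

Gas phase, electronic energies, barriers from the minimum at the reactant end of the path; the geometries come from B3LYP-D3(BJ)/def2-SVP. At B3LYP/def2-SVP this step's barrier is 79.9 kcal/mol, at B3LYP-D3(BJ)/def2-SVP 80.1 kcal/mol: a move by +0.2 kcal/mol. Its class, 60 steps computed alike, has a median of -0.8 kcal/mol for that change, with eight of ten from -2.0 kcal/mol to +0.3 kcal/mol: this step lies inside that span. The class's median move, -0.8 kcal/mol, is smaller than the allowance, so it is the allowance that counts; the barrier at B3LYP-D3(BJ)/def2-SVP of a next step computed alike is estimated by its barrier at B3LYP/def2-SVP with the class's median added, give or take 1.2 kcal/mol: in the class itself that held for eight of ten or more of the steps. Left as it stands, this step's 79.9 kcal/mol at B3LYP/def2-SVP lies 0.2 kcal/mol from its barrier at B3LYP-D3(BJ)/def2-SVP; with the median added the sum reads 79.1 kcal/mol and misses by 1.0 kcal/mol: within the allowance; on this step the median added makes the miss larger, not smaller. This step is one of the 60 steps counted.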